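`CC(=O)N(C)[C:4]1=[CH:3][C@H:8]2O[C@@H:7]1[CH:5]=[CH:6]2`

C4 carries the amide nitrogen, which also bears a methyl group and an acetyl group; its neighbour C3 carries one hydrogen, and the next atoms along the ring are the bridgeheads C7 and C8: `CC(=O)N(C)[C:4]1=[CH:3][C@H:8]2O[C@@H:7]1[CH:5]=[CH:6]2>>CC(=O)N(C)[C:4]#[CH:3].o1[cH:8][cH:6][cH:5][cH:7]1`. As drawn, from left to right, this step is a retro-Diels-Alder loss of an alkyne from a 7-oxanorbornadiene to a furan.

The reactant has a six-membered carbon ring, and one oxygen atom bridges two opposite positions of it, which gives two five-membered rings through that oxygen. The bridgeheads each hold the oxygen and one hydrogen; C7 is bonded to C4 and C5, and C8 to C3 and C6. The six-membered ring contains two carbon-carbon double bonds. C4-C3 is the one with the amide nitrogen on it. C6-C5 is the other, and each of its carbons has one hydrogen and no further group. Beyond these hydrogens, the amide group is the one substituent on the skeleton.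

From left to right, two bonds break, C8-C3 and C7-C4, and no bond forms. C3 and C4 leave the skeleton as the alkyne: C4-C3 is a double bond in the reactant and a triple bond in the product, with a hydrogen on C3 and the nitrogen, still holding its methyl and acetyl groups, on C4. The ring of oxygen, C7, C5, C6 and C8 stays whole and becomes the furan. C8-C6 and C5-C7 gain double-bond character, and C6-C5 drops to a single bond. C7 and C8 are now the ring carbons next to oxygen, each with its hydrogen, and neither is a stereocentre any more.

Both barriers are electronic energies in the gas phase, counted from the reactant at its lowest located minimum, on geometries from B3LYP-D3(BJ)/def2-SVP. The barrier of this step: 37.6 kcal/mol at B3LYP-D3(BJ)/def2-SVP; 36.2 kcal/mol at B3LYP-D3(BJ)/def2-TZVP; the move, -1.4 kcal/mol. The class's own record, 153 steps computed alike: a median move of -1.6 kcal/mol, eight of ten from -2.4 kcal/mol to -1.2 kcal/mol: this step lies inside that span. Add the class's median to a barrier at B3LYP-D3(BJ)/def2-SVP: in eight of ten or more of these steps the sum lay within 0.8 kcal/mol of the barrier at B3LYP-D3(BJ)/def2-TZVP; on a next step of the class allow for as much. For this step the sum is 36.0 kcal/mol and the barrier at B3LYP-D3(BJ)/def2-TZVP 36.2 kcal/mol: 0.2 kcal/mol apart, within the allowance. B3LYP-D3(BJ)/def2-TZVP puts this step's barrier too low: on the same geometries ωB97M-V/def2-TZVP gives 44.4 kcal/mol.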